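How high is the barrier of the step `COC(=O)[c:6]1o[cH:4][cH:1][cH:8]1.C/[N:9]=[CH:7]/C1CC1>>COC(=O)[C@@:6]12O[C@@H:4]([CH:1]=[CH:8]1)[C@@H:7](C1CC1)[N:9]2C`, and how does that number vary with the kind of energy, the level and the medium? In the five-membered ring, C6 carries the ester group and stands next to the ring oxygen, while C4, on the other side of that oxygen, carries a hydrogen. In the imine, N9 carries a methyl group, and C7 carries a cyclopropyl group and a hydrogen. C4-C7 and C6-N9 form, C7-N9 drops to a single bond, C4-C1 and C8-C6 drop to single bonds, and C1-C8 rises to a double bond. The step drawn here, read from left to right, is a hetero-Diels-Alder reaction of a diene with a heterodienophile.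

The forecaster expected a reluctant diene, since the ring would have to give up its aromatic stabilization and the ester group would pull electron density from it. It reasoned that the imine would be an unactivated partner. The forecaster expected a barrier above that of a simple furan with an ordinary alkene. It expected the lost ring stabilization and the oxygen-bridged bicycle to offset the gain from turning two pi bonds into two sigma bonds. It also expected a carbon-nitrogen sigma bond to return less than a carbon-carbon one would. The forecaster concluded that the step would run downhill.

Energies are given in electronic energy at ωB97M-V/def2-TZVP//B3LYP-D3(BJ)/def2-SVP in the gas phase and a barrier is counted from the separated molecules, unless something else is named. The calculation gives a 33.9 kcal/mol barrier above the separated molecules, in electronic energy at ωB97M-V/def2-TZVP//B3LYP-D3(BJ)/def2-SVP in the gas phase. The blind forecast of 31.0 kcal/mol for the barrier in electronic energy above the separated molecules at ωB97M-V/def2-TZVP//B3LYP-D3(BJ)/def2-SVP in the gas phase was 2.9 kcal/mol too low.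

The first correction brings a 35.1 kcal/mol barrier above the separated molecules, in electronic energy with zero-point energy at ωB97M-V/def2-TZVP//B3LYP-D3(BJ)/def2-SVP in the gas phase. Next comes a 34.3 kcal/mol barrier above the separated molecules, in enthalpy at ωB97M-V/def2-TZVP//B3LYP-D3(BJ)/def2-SVP in the gas phase. The step to free energy brings a 49.1 kcal/mol barrier above the separated molecules, in free energy (harmonic, 1 atm) at ωB97M-V/def2-TZVP//B3LYP-D3(BJ)/def2-SVP in the gas phase. The treatment of low modes after Grimme places each vibration's entropy between that of a harmonic oscillator and that of a free rotor, closer to the rotor the softer the vibration, while zero-point energy and enthalpy stay harmonic. That treatment yields a 49.7 kcal/mol barrier above the separated molecules, in free energy (low modes after Grimme, 1 atm) at ωB97M-V/def2-TZVP//B3LYP-D3(BJ)/def2-SVP in the gas phase. A change of standard state leads to a 47.2 kcal/mol barrier above the separated molecules, in free energy (harmonic, 1 M) at ωB97M-V/def2-TZVP//B3LYP-D3(BJ)/def2-SVP in the gas phase and to a 47.8 kcal/mol barrier above the separated molecules, in free energy (low modes after Grimme, 1 M) at ωB97M-V/def2-TZVP//B3LYP-D3(BJ)/def2-SVP in the gas phase.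

Now the level of theory. Keeping the structures of the saddle point and of the minima on both sides as B3LYP-D3(BJ)/def2-SVP gave them, the barrier in electronic energy above the separated molecules in the gas phase is 31.3 kcal/mol at B3LYP-D3(BJ)/def2-SVP, 36.2 kcal/mol at B3LYP-D3(BJ)/def2-TZVP, 35.4 kcal/mol at M06-2X/def2-TZVP, 34.4 kcal/mol at ωB97X-D/6-311+G(d,p) and 33.9 kcal/mol at ωB97M-V/def2-TZVP. Taken one at a time, from B3LYP-D3(BJ)/def2-SVP to B3LYP-D3(BJ)/def2-TZVP//B3LYP-D3(BJ)/def2-SVP the barrier, counted from the separated molecules, rises by 4.9 kcal/mol; both barriers are in electronic energy in the gas phase. Likewise, from B3LYP-D3(BJ)/def2-SVP to M06-2X/def2-TZVP//B3LYP-D3(BJ)/def2-SVP the barrier, counted from the separated molecules, rises by 4.1 kcal/mol; both barriers are in electronic energy in the gas phase. In the same way, from B3LYP-D3(BJ)/def2-SVP to ωB97X-D/6-311+G(d,p)//B3LYP-D3(BJ)/def2-SVP the barrier, counted from the separated molecules, rises by 3.1 kcal/mol; both barriers are in electronic energy in the gas phase.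

Solvent comes last. The barrier, counted from the separated molecules, moves by 0.7 kcal/mol on the way from the gas phase into a conductor-like polarizable continuum model of acetonitrile, at B3LYP-D3(BJ)/def2-SVP, in electronic energy: the two values count as about the same. Likewise, the barrier, counted from the separated molecules, moves by 0.2 kcal/mol on the way from the gas phase into the SMD (solvation model based on density) continuum model of acetonitrile, at B3LYP-D3(BJ)/def2-SVP, in electronic energy: the two values count as about the same. Next, the barrier, counted from the separated molecules, moves by 0.4 kcal/mol on the way from the gas phase into a conductor-like polarizable continuum model of toluene, at B3LYP-D3(BJ)/def2-SVP, in electronic energy: the two values count as about the same. Finally, the barrier, counted from the separated molecules, moves by 0.6 kcal/mol on the way from the gas phase into the SMD (solvation model based on density) continuum model of toluene, at B3LYP-D3(BJ)/def2-SVP, in electronic energy: the two values count as about the same.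

The path ends on a reaction energy of 8.4 kcal/mol between the minima at the two ends of the path, in electronic energy at ωB97M-V/def2-TZVP//B3LYP-D3(BJ)/def2-SVP in the gas phase. The same path carries a reaction energy of 16.5 kcal/mol between the minima at the two ends of the path, in electronic energy at B3LYP-D3(BJ)/def2-SVP in the gas phase. The two sides stand at a reaction energy of 3.1 kcal/mol between the separate, relaxed molecules of the two sides, in electronic energy at ωB97M-V/def2-TZVP//B3LYP-D3(BJ)/def2-SVP in the gas phase. The blind forecast of -6.0 kcal/mol for the reaction energy in electronic energy between the separate, relaxed molecules of the two sides at ωB97M-V/def2-TZVP//B3LYP-D3(BJ)/def2-SVP in the gas phase was 9.1 kcal/mol too low.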